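`C[C:2](=O)[O:6]/[C:3](C)=[CH:9]\[C:8](c1ccc(F)cc1)=[O:4]`

Reading the groups off the reactant. C3 carries a methyl group and the ester oxygen O6, and O6 in turn carries an acetyl group through that group's carbonyl carbon, C2. C3 is doubly bonded to C9, a carbon with a single hydrogen on it. C9 is joined to C8, a ketone carbon that has O4 as its carbonyl oxygen and also bears a para-fluorophenyl group. The fluorine stands on the aryl ring opposite the point where C8 is attached. The whole reaction as drawn: `C[C:2](=O)[O:6]/[C:3](C)=[CH:9]\[C:8](c1ccc(F)cc1)=[O:4]>>C[C:2](=O)[O:4]/[C:8](c1ccc(F)cc1)=[CH:9]\[C:3](C)=[O:6]`. As drawn, from left to right, this step is a 1,5-shift of an acyl group between the two oxygens of an enol ester of a 1,3-dicarbonyl compound.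

There is one molecule on each side, and the two are isomers. Six atoms carry all the changes: C2, O4, C8, C9, C3 and O6. At the acetyl end, O6-C2 breaks and a new bond, O4-C2, forms. C2 keeps its methyl group and its own carbonyl oxygen, and neither of these is a reacting atom. Along the chain between the two oxygens, O4-C8 drops to a single bond, C8-C9 rises to a double bond, C9-C3 drops to a single bond and C3-O6 rises to a double bond. The substituents on the chain stay in place: the methyl group on C3, the hydrogen on C9 and the aryl group on C8. What is new in the product is this: O4 is now the ester oxygen and bears the acetyl group, C8 is now an enol carbon bearing that oxygen and the aryl group, and C3 is now a ketone carbon with O6 as its carbonyl oxygen.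

Counted from the reactant at its lowest located minimum: electronic energies, gas phase, geometries from B3LYP-D3(BJ)/def2-SVP throughout. 15.7 kcal/mol at M06-2X/def2-TZVP, 13.7 kcal/mol at ωB97M-V/def2-TZVP: this step's barrier moves by -2.0 kcal/mol between the two. Its class, 160 steps computed alike, has a median of -2.1 kcal/mol for that change, with eight of ten from -2.6 kcal/mol to -1.7 kcal/mol: this step lies inside that span. The barrier at M06-2X/def2-TZVP with the class's median added came within 0.5 kcal/mol of the barrier at ωB97M-V/def2-TZVP in eight of ten or more of these steps: allow for as much on a next step of the class. Held against this step: the sum, 13.6 kcal/mol, lies 0.1 kcal/mol from the barrier at ωB97M-V/def2-TZVP, 13.7 kcal/mol: inside the allowance.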